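Take nothing on trust, the drawing included, and read it atom by atom. In `CC[N+:5](=[CH2:6])[O-:7]` N5 carries an ethyl group and a formal positive charge; it is double-bonded to the methylene carbon C6 and single-bonded to O7, which bears the formal negative charge. In `CC(=O)[C:4](C)=[CH2:2]` the double bond joins the methylene end C2 to C4, and C4 carries a methyl group and an acetyl group. The drawn product is `CC[N:5]1[CH2:6][CH2:2][C@:4](C)(C(C)=O)[O:7]1`, a five-membered ring of N5, C6, C2, C4 and O7, with the ethyl group still on N5 and the methyl and acetyl groups still on C4. As drawn, from left to right, this step is a 1,3-dipolar cycloaddition of a nitrone to an alkene.

Two bonds form, C6-C2 and O7-C4. C6-N5 drops to a single bond, and C2-C4 drops to a single bond. The drawing stops there: it gives no energy and no order of events.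

Terms come before numbers. The setting, unless another is named: electronic energy, B3LYP-D3(BJ)/def2-SVP, the gas phase, with a barrier measured from the complex of the two partners. Bond orders are Wiberg bond orders in the IAO basis.

How far apart do C6 and C2 stand, and O7 and C4, and at what energy? In the calculation, at 1% of the stretch of the path in which the bonds change, the electronic energy at B3LYP-D3(BJ)/def2-SVP in the gas phase is 3.3 kcal/mol above the complex of the two partners, with C6-C2 at 2.69 Å (bond order 0.08), O7-C4 at 2.61 Å (0.05).

Where does the transition state lie? On the computed path, the transition state lies at 39% of the stretch of the path in which the bonds change. How high is that point? The computed climb comes to a 9.6 kcal/mol barrier above the complex of the two partners, in electronic energy at B3LYP-D3(BJ)/def2-SVP in the gas phase. Right beside it stands a 14.2 kcal/mol barrier above the complex of the two partners, in electronic energy at ωB97M-V/def2-TZVP//B3LYP-D3(BJ)/def2-SVP in the gas phase.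

Which of the two forming bonds stands further on at that point? At the transition state, O7-C4 is less advanced than C6-C2. And along the whole path, do the two bonds change together or one after the other? Along the path O7-C4 lags behind C6-C2. How wide is that gap along the stretch? C6-C2 has made half of its change by 40% of the stretch of the path in which the bonds change, while O7-C4 has made half of its change by 69% of that stretch. The path runs in one stage.

What do C6-C2 and O7-C4 look like further along? The calculation finds that at 51% of the stretch of the path in which the bonds change, the electronic energy at B3LYP-D3(BJ)/def2-SVP in the gas phase is 6.9 kcal/mol above the complex of the two partners, with C6-C2 at 1.82 Å (bond order 0.70), O7-C4 at 2.26 Å (0.30). At 51% of that stretch the path is not yet at its end: the energy there lies 26.7 kcal/mol above the minimum at the product end of the path. Next comes a -19.8 kcal/mol reaction energy between the minima at the two ends of the path, in electronic energy at B3LYP-D3(BJ)/def2-SVP in the gas phase.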